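The step is drawn as `N[C:4](N)=[CH:6]C[O:2][CH:8]=O>>N[C:4](N)([CH:8]=O)[C@H:6]1C[O:2]1`.

Sorted by what happens to the bonds, this step stands with steps that start from one molecule, from a public data set, recomputed at one level, in which likewise a carbon-carbon bond forms, a carbon-oxygen bond forms, a carbon-oxygen bond breaks and a carbon-carbon double bond becomes a single bond. Membership goes by the changing bonds and by which of them share an atom, not by what else the molecule bears; the largest member has 10 non-hydrogen atoms.

Which groups stand on the reacting atoms of the reactant? C4 is one end of a carbon-carbon double bond and bears two amino groups. C6 is the other end of that double bond and bears one hydrogen and a methylene group. The methylene group carries O2, the single-bonded oxygen of a formate ester. O2 is joined on its other side to C8, the ester's carbonyl carbon, which bears one hydrogen and a carbonyl oxygen.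

Which bonds change, and between which atoms? C8-O2 breaks. C4-C8 forms, and the formyl group built on C8 now stands on C4. C6-O2 forms. C4-C6 drops to a single bond.

What is new in the product? It is an epoxide, with a three-membered ring of C6, O2 and the methylene carbon. C4 is now a saturated carbon bearing two amino groups, the formyl group and the ring atom C6. C6 bears one hydrogen and is a stereocentre as drawn.

One level throughout, B3LYP-D3(BJ)/def2-SVP, gas phase, geometries and harmonic frequencies included; in this class one molecule passes through the saddle point; each barrier is taken from the minimum at the reactant end of the path. To the electronic barrier is added the change in zero-point energy, the energy that a molecule's vibrations keep even at absolute zero. This step's barrier: 86.9 kcal/mol in electronic energy, 84.2 kcal/mol with zero-point energy; the correction is -2.7 kcal/mol. -2.5 kcal/mol is the median correction over 120 of the class's steps, and -3.4 kcal/mol to -1.7 kcal/mol holds four in five of them; the step told here lies inside that range. On a further step of the class take 2.5 kcal/mol off the electronic barrier and keep a margin of 0.9 kcal/mol: that held in at least four of five counted steps. For this step the median correction gives 84.4 kcal/mol, the computed barrier 84.2 kcal/mol: a gap of 0.2 kcal/mol, inside the margin.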